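In `CO[C:3](=[CH2:5])[CH-:7][N+:6](c1ccc(C)cc1)=[CH2:9]>>CO[C:3]1=[CH:7][N:6](c2ccc(C)cc2)[CH2:9][CH2:5]1`, a methoxy group sits on C3, and C3 carries the methylene end C5 through a double bond. C7, with a formal negative charge, links C3 to N6. N6 bears a formal positive charge, a phenyl ring with a methyl group para to the nitrogen, and the other methylene end, C9, through a double bond.

The step drawn here, read from left to right, is a 1,5-electrocyclisation of a C-vinyl azomethine ylide.

Which bonds have to change? The two methylene ends join: C9-C5 forms. N6-C9 drops to a single bond, C3-C5 drops to a single bond, and C7-C3 rises to a double bond. The product carries a five-membered ring.

How long is the new bond at the saddle point? The optimised structure has C9-C5 at 2.50 Å at the transition state, against C9-C5 at 1.55 Å at the product end of the path.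

How far has this bond come? The charges are IAO charges and the bond orders are of Wiberg's kind, in the IAO basis, at B3LYP-D3(BJ)/def2-SVP. The calculation finds a bond order of 0.40 for C9-C5 at the transition state, and C9-C5 has made 28% of its change in bond order.

What of N6-C9, C3-C5 and C7-C3? The same structure carries a bond order of 1.30 for N6-C9, a bond order of 1.40 for C3-C5 and a bond order of 1.41 for C7-C3.

How is charge shared between the two methylene ends as they meet? The path starts with C9 with a charge of -0.33 e at the reactant end of the path and C5 with a charge of -0.40 e. The matching values are C9 with a charge of -0.25 e at the transition state and C5 with a charge of -0.39 e.

Where does this point lie between reactant and product? This is an early transition state, and along the path the bonds change in one stage.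

How high is the climb? Here the level is ωB97M-V/def2-TZVP//B3LYP-D3(BJ)/def2-SVP in the gas phase, energies are told in free energy (low modes after Grimme, 1 M) and a barrier is measured from the reactant at its lowest located minimum, save where something else is named. The calculation gives a barrier that comes to 9.6 kcal/mol in free energy (low modes after Grimme, 1 M) above the reactant at its lowest located minimum at ωB97M-V/def2-TZVP//B3LYP-D3(BJ)/def2-SVP in the gas phase.

How does a change of medium act on this climb? Going from the gas phase to the SMD (solvation model based on density) continuum model of acetonitrile at B3LYP-D3(BJ)/def2-SVP, in electronic energy, lowers the barrier, counted from the reactant at its lowest located minimum, by 1.6 kcal/mol. Going from the gas phase to the SMD (solvation model based on density) continuum model of toluene at B3LYP-D3(BJ)/def2-SVP, in electronic energy, moves the barrier, counted from the reactant at its lowest located minimum, by 0.7 kcal/mol: the two values count as about the same.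

Where does the step end? It closes with a reaction energy that comes to -43.2 kcal/mol in free energy (low modes after Grimme, 1 M) between the reactant and the product, each at its lowest located minimum at ωB97M-V/def2-TZVP//B3LYP-D3(BJ)/def2-SVP in the gas phase.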